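`CO[c:5]1o[cH:9][cH:8][cH:7]1.Clc1ccccc1[CH:3]=[O:6]`

When only the group on C5 changes, which other quantity goes along with the barrier? We start with one member on the board, the methoxy one: `CO[c:5]1o[cH:9][cH:8][cH:7]1.Clc1ccccc1[CH:3]=[O:6]>>CO[C@@:5]12O[C@@H:9]([CH:8]=[CH:7]1)[C@H:3](c1ccccc1Cl)[O:6]2`.

On the left stand the furan `CO[c:5]1[cH:7][cH:8][cH:9]o1` and the aldehyde `[O:6]=[CH:3]c1ccccc1Cl`. Let us read the labels slowly. The five-membered ring of the furan holds C5, C7, C8, C9 and the ring oxygen, and that oxygen is bonded to both C5 and C9. The aldehyde brings C3 and O6, joined by a double bond, with the chlorinated aryl ring on C3.

Now we look to the right of the arrow. Two bonds form, C9-C3 and C5-O6. The drawing has further changes for us to mark up. C3-O6 drops to a single bond. C9-C8 and C7-C5 each drop to a single bond, while C8-C7 rises to a double bond. The ring oxygen now bridges C5 and C9. At the transition state the reacting atoms C9, C8, C7, C5, O6 and C3 form a ring of six atoms, in each of the four members.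

What differs from member to member? The aldehyde stays the same, and the other three furans are `Cl[c:5]1[cH:7][cH:8][cH:9]o1` for chloro, `CC[c:5]1[cH:7][cH:8][cH:9]o1` for ethyl and `CS[c:5]1[cH:7][cH:8][cH:9]o1` for methylthio. The varied group stands directly on C5, a reacting atom, the one that takes the new bond to O6. C9, on the other side of the ring oxygen, carries a hydrogen in all four. In each adduct C5 ends with four single bonds: to C7, to the ring oxygen, to O6 and to the varied group.

How do we sort the four as drawn? The methoxy and methylthio members join C5 through an atom that carries a methyl, oxygen in the one and sulfur in the other. The ethyl member joins through a carbon. The chloro member has a single atom on C5. Four different atoms, then, are bonded to that position.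

Several questions go on the board now. How high is the climb in each member? What does the reaction energy do from member to member? Which of the two new bonds has come further at the transition state, and how long is C9-C3 there?

We fix our convention for the energies now: unless the sentence names something else, read every energy as electronic energy at ωB97M-V/def2-TZVP on geometries from B3LYP-D3(BJ)/def2-SVP in the gas phase and every barrier as measured from the separated molecules. Each member's transition state is the exo one; the endo paths are not compared here. In the calculation, in rising order of the barrier in electronic energy above the separated molecules at ωB97M-V/def2-TZVP//B3LYP-D3(BJ)/def2-SVP in the gas phase: the methoxy member, 13.5 kcal/mol; the ethyl member, 19.4 kcal/mol, and the methylthio member, 19.9 kcal/mol, about the same; the chloro member, 21.5 kcal/mol. The four members span a range of 8.0 kcal/mol between the lowest and the highest value of the barrier in electronic energy above the separated molecules at ωB97M-V/def2-TZVP//B3LYP-D3(BJ)/def2-SVP in the gas phase in the series.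

Now the other end of the path, the adducts. Does the reaction energy change from member to member along with the climb? We write the four values in the order of our drawings. The computed formation of the adduct comes to a reaction energy of -6.3 kcal/mol in electronic energy between the separate, relaxed molecules of the two sides at ωB97M-V/def2-TZVP//B3LYP-D3(BJ)/def2-SVP in the gas phase for the methoxy member. Next on the board stands a reaction energy of -1.5 kcal/mol in electronic energy between the separate, relaxed molecules of the two sides at ωB97M-V/def2-TZVP//B3LYP-D3(BJ)/def2-SVP in the gas phase for the chloro member. Then comes a reaction energy of -1.3 kcal/mol in electronic energy between the separate, relaxed molecules of the two sides at ωB97M-V/def2-TZVP//B3LYP-D3(BJ)/def2-SVP in the gas phase for the ethyl member. The last entry in our column is a reaction energy of -0.4 kcal/mol in electronic energy between the separate, relaxed molecules of the two sides at ωB97M-V/def2-TZVP//B3LYP-D3(BJ)/def2-SVP in the gas phase for the methylthio member.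

We turn to the transition state itself, and we need one convention for talking about the bonds: by bond order is meant the Wiberg bond order in the IAO basis, at B3LYP-D3(BJ)/def2-SVP. Where on the path does the saddle point stand? The transition state is central in all four members.

Take C9-C3, the new bond from the furan to the aldehyde carbon. On the computed path, C9-C3 has made 67% of its change in bond order at the transition state of the methoxy member, and C9-C3 has made 63% of its change in bond order at the transition state of the chloro member. Beside these we write that C9-C3 has made 64% of its change in bond order at the transition state of the ethyl member, and C9-C3 has made 70% of its change in bond order at the transition state of the methylthio member.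

And the partner bond, the one that O6 makes to C5? In rising order of the share of its change in bond order that C5-O6 has made at the transition state: the methoxy member, 33%; the methylthio member, 39%, and the chloro member, 41%, and the ethyl member, 43%, about the same.

Let us put the two new bonds side by side in the methoxy member: C9-C3 is further along than C5-O6 at the transition state of the methoxy member. Likewise, at the transition state of the methylthio member, C9-C3 is further along than C5-O6.

How evenly do the two bonds change across the group? In rising order of the synchronicity at the transition state: the methoxy member, 0.65; the methylthio member, 0.72; the chloro member, 0.79, and the ethyl member, 0.80, about the same.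

One geometric quantity remains for the board, the distance between C9 and C3 at the saddle point. In the optimised structures, in rising order of the length of C9-C3 at the transition state: the methylthio member, 1.80 Å, and the methoxy member, 1.83 Å, about the same; the chloro member, 1.88 Å, and the ethyl member, 1.88 Å, about the same.

Does the C9-C3 distance go along with the barrier in these four members?

Among the four members, in every pair that differs in both, the lower barrier in electronic energy above the separated molecules at ωB97M-V/def2-TZVP//B3LYP-D3(BJ)/def2-SVP in the gas phase goes with the shorter C9-C3 distance at the transition state; in two further pairs the barrier differs though that distance does not.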